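Which groups sit on or next to the reacting atoms? The step as drawn is `CC[C:4](O)=[O:6].[H]/N=[CH:2]\[CH2:1][NH2:5]>>[NH:5]=[CH2:1].[H]/N=[CH:2]\[C:4](O)(CC)[OH:6]`, and its left side holds propanoic acid and a two-carbon chain with an amine at one end and an imine at the other.

The steps classed with this one are steps that start from two molecules, taken from a public data set and computed anew; they share one pattern of bonds with it: a carbon-carbon bond forms, a hydrogen-oxygen bond forms, a carbon-carbon bond breaks, a hydrogen-nitrogen bond breaks, a carbon-nitrogen single bond becomes a double bond and a carbon-oxygen double bond becomes a single bond. Of a structure only the changing bonds, and which of them have an atom in common, decide on membership; 10 non-hydrogen atoms is the largest member's size.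

What does each molecule bring to the reacting atoms? In the acid, the carboxyl carbon C4 bears an ethyl group and a hydroxyl group and is double-bonded to O6. In the second molecule, the methylene carbon C1 is bonded to the amine nitrogen N5 and to C2. C2 bears one hydrogen and is double-bonded to an imine nitrogen that carries one hydrogen. H5 is one of the two hydrogens on N5.

Which bonds change? N5-H5 breaks and H5-O6 forms. C1-C2 breaks and C2-C4 forms. C1-N5 rises to a double bond, and C4-O6 drops to a single bond. At the saddle point the reacting atoms C1, C2, C4, O6, H5 and N5 form a ring of six atoms.

What is new in the products? C1 and N5 leave as methanimine, joined by their new double bond. In the second product, C4 bears the imine carbon C2 through the new carbon-carbon bond, and O6 is a hydroxyl oxygen carrying the former H5.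

Both barriers are electronic energies in the gas phase, counted from the separated molecules, on geometries from B3LYP-D3(BJ)/def2-SVP. This step's barrier is 68.5 kcal/mol at B3LYP/def2-SVP and 60.8 kcal/mol at B3LYP-D3(BJ)/def2-SVP: it moves by -7.7 kcal/mol. Over 98 steps of the class, computed alike, that change has a median of -7.1 kcal/mol; its middle eight tenths run from -8.4 kcal/mol to -5.4 kcal/mol: this step lies inside that span. Take the barrier at B3LYP/def2-SVP of a next step computed alike and add the median of its class; the barrier at B3LYP-D3(BJ)/def2-SVP should lie within 1.7 kcal/mol of that: in the class itself that held for eight of ten or more of the steps. With nothing added this step's barriers at B3LYP/def2-SVP and at B3LYP-D3(BJ)/def2-SVP lie 7.7 kcal/mol apart; the class's median added gives a sum of 61.4 kcal/mol, 0.6 kcal/mol away: within the allowance. This step belongs to the 98 steps counted.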